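`CCCC[S:9]C.C[CH2:1][Br:6]`

Sulfide plus ethyl bromide, notes for later. S9 carries a butyl chain and a methyl group, and it has no charge as drawn. C1 is a methylene carbon bonded to a methyl group and to Br6. The step as drawn: `CCCC[S:9]C.C[CH2:1][Br:6]>>CCCC[S@+:9](C)[CH2:1]C.[Br-:6]`. The step drawn here, read from left to right, is a bimolecular alkylation of a sulfide by an alkyl halide to a sulfonium salt. S9-C1 forms and C1-Br6 breaks. On the right S9 has three carbons and a positive charge, and Br6 stands alone as bromide.

Now what one would expect from these structures alone. The forecaster pictured the attack of S9 at C1 from the side opposite Br6. It reasoned that one transition state should hold both partial bonds at once, with no intermediate on the way. The forecaster expected the two bond changes to run together, and it expected a central transition state. The forecaster thought C1 easy to reach and bromide a good leaving group, and it thought the sulfide a reasonably good nucleophile. It expected the polar medium to ease the charge separation that a neutral sulfide should build up at the transition state. The forecaster guessed a barrier figure from these points.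

Now the calculation. Energies are given in electronic energy at B3LYP-D3(BJ)/ma-def2-SVP (with p functions on hydrogen) in a conductor-like polarizable continuum model of acetonitrile, unless something else is named, and a barrier is counted from the complex of the two partners; the geometries were optimised in that medium too. The bond orders are of Wiberg's kind, in the IAO basis.

How many stages does the path run through? The blind forecast that the path would run in one stage holds: the path has a single stage.

Look at S9-C1 and C1-Br6 on the climb. 26% into the stretch of the path in which the bonds change, the electronic energy at B3LYP-D3(BJ)/ma-def2-SVP (with p functions on hydrogen) in a conductor-like polarizable continuum model of acetonitrile stands at 11.6 kcal/mol above the complex of the two partners; S9-C1 is 2.75 Å long (bond order 0.16), C1-Br6 is 2.35 Å long (0.69).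

Where does the transition state lie? The transition state lies at 47% of the stretch of the path in which the bonds change. Its position by bond order: the blind forecast that the transition state would be central holds: the two forming and breaking bonds have made 46% of their change in bond order at the transition state, on average: by that measure (under 40% early, over 60% late) it is central; where it lies on the way, in per cent of the stretch, is another measure.

In what order do S9-C1 and C1-Br6 change? C1-Br6 is half changed at 44% of the stretch of the path in which the bonds change, and S9-C1 is half changed at 56% of that stretch. The blind forecast that the two bonds would change together along the path has the numbers leaning against it: they put C1-Br6 ahead, though not by enough on every measure for a firm call.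

How high does the transition state stand? The calculation gives a barrier of 20.2 kcal/mol in electronic energy above the complex of the two partners at ωB97M-V/def2-TZVP//B3LYP-D3(BJ)/ma-def2-SVP (with p functions on hydrogen) in a conductor-like polarizable continuum model of acetonitrile. The path itself has a barrier of 14.5 kcal/mol in electronic energy above the complex of the two partners at B3LYP-D3(BJ)/ma-def2-SVP (with p functions on hydrogen) in a conductor-like polarizable continuum model of acetonitrile. The blind forecast of 22.0 kcal/mol for the barrier in electronic energy above the complex of the two partners at B3LYP-D3(BJ)/ma-def2-SVP (with p functions on hydrogen) in a conductor-like polarizable continuum model of acetonitrile came out 7.5 kcal/mol too high.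

Back to S9-C1 and C1-Br6. 99% into the stretch of the path in which the bonds change, the electronic energy at B3LYP-D3(BJ)/ma-def2-SVP (with p functions on hydrogen) in a conductor-like polarizable continuum model of acetonitrile stands at 1.0 kcal/mol below the complex of the two partners; S9-C1 is 1.96 Å long (bond order 0.89), C1-Br6 is 3.03 Å long (0.04). At 99% of that stretch the path is not yet at its end: the energy there lies 11.2 kcal/mol above the minimum at the product end of the path. The step has a -12.2 kcal/mol reaction energy in electronic energy between the minima at the two ends of the path at B3LYP-D3(BJ)/ma-def2-SVP (with p functions on hydrogen) in a conductor-like polarizable continuum model of acetonitrile.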